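Start with the groups on the reacting atoms, and read them off this drawing: `COC(=O)[c:2]1c(=O)o[cH:8][cH:7][cH:3]1.FC(F)(F)[CH:6]=[CH2:4]>>COC(=O)[C@:2]12C(=O)O[C@H:8]([CH:7]=[CH:3]1)[C@@H:6](C(F)(F)F)[CH2:4]2`. The step drawn here, read from left to right, is a Diels-Alder reaction of a 2-pyrone with an alkene.

What do you see on the left? Two molecules. One of them, `COC(=O)[c:2]1c(=O)o[cH:8][cH:7][cH:3]1`, is a six-membered ring of five carbons and one oxygen. Which of its carbons react? C2 and C8. C2 carries the methyl ester group, and its ring neighbours are C3 and the ring carbonyl carbon. C8 carries a hydrogen and is bonded to the ring oxygen on one side and to C7 on the other. C3 and C7 each carry one hydrogen. The other molecule, `FC(F)(F)[CH:6]=[CH2:4]`, is an alkene with two reacting carbons: C4 is a methylene end, and C6 carries one hydrogen and the trifluoromethyl group.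

And on the right? You have one molecule, `COC(=O)[C@:2]12C(=O)O[C@H:8]([CH:7]=[CH:3]1)[C@@H:6](C(F)(F)F)[CH2:4]2`. Which bonds are new? C2-C4 forms, joining the ester-bearing ring carbon to the methylene end. C8-C6 forms, joining the ring carbon beside the oxygen to the carbon with the trifluoromethyl group. Which bonds are gone? The drawing breaks none outright, but C2-C3, C7-C8 and C4-C6 each drop to a single bond, while C3-C7 rises to a double bond. C2 and C8 are now linked by three bridges: C3 and C7, the ring carbonyl carbon and the ring oxygen, and C4 and C6.

By reaction energy is meant the difference between the separate, relaxed molecules of the two sides; one set of geometries, optimised at B3LYP-D3(BJ)/def2-SVP, serves both levels; the comparison is of electronic energies in the gas phase. The reaction energy of this step is -28.2 kcal/mol at B3LYP-D3(BJ)/def2-SVP, -32.6 kcal/mol at ωB97M-V/def2-TZVP: a shift of -4.4 kcal/mol. Among the 317 steps counted for this class, the median shift is -5.2 kcal/mol and eight of ten fall between -6.4 kcal/mol and -4.2 kcal/mol; this step, one of those counted, lies inside that span. With a further step of this class in hand, take 5.2 kcal/mol off its reaction energy at B3LYP-D3(BJ)/def2-SVP to estimate the one at ωB97M-V/def2-TZVP; the margin is 1.2 kcal/mol (how far the span above reaches from its median); the margin tells how well the one level can stand in for the other in this class, not how accurate either is. For this step the rule yields -28.2 kcal/mol less 5.2 kcal/mol, that is -33.4 kcal/mol; at ωB97M-V/def2-TZVP the calculation gives -32.6 kcal/mol, a gap of 0.8 kcal/mol, inside the margin.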